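`[Pd:3]([Br:6])([C@@H:1]([CH2:5]c1c([nH]c(c1)C(Nc1ccc2c(sc(n2)NC(C)=O)c1)=O)Br)C(OC)=O)<-[C:2]1N(c2c(C)cc(cc2C)C)CCN1c1c(cc(cc1C)C)C>>[PdH:3]<-1(<-[CH:5](c2cc(C(=O)Nc3ccc4nc(sc4c3)NC(C)=O)[nH]c2Br)=[CH:1]1C(OC)=O)([Br:6])<-[C:2]1N(c2c(cc(C)cc2C)C)CCN1c1c(cc(cc1C)C)C` At the far end of the start, an acetamido group sits on a benzothiazole, whose benzene ring carries an amide nitrogen. The amide carbonyl leads to a pyrrole, and that ring holds a bromine on the carbon beside its nitrogen. The next ring carbon bears C5, a methylene carbon that carries H5. C5 is bonded to C1, C1 also carries a methyl ester, and C1 is bonded to Pd3, the metal at the centre of the drawing. The change drawn is a beta-hydride elimination at palladium. At the start Pd3 holds a dimesityl imidazolidinylidene carbene and bromide. A neural network potential named OrbMol v2 gave both energies and geometries. As drawn, Pd3-H5 forms, and C5-H5 breaks; C5 joins Pd3 as part of the bound alkene. This is one step of the cycle, from a complex treated as formed.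

Three matters stay open in the drawing. Where does H5 sit relative to the metal before it moves? At the start H5 and C5 are held by Pd3 in an agostic contact that is not drawn. Which atoms face one another across Pd3? On Pd3, C1 lies opposite C2 at the start and the former H5 opposite Br6 at the end; forms with the ligands rearranged were not computed. How do the groups on C1 and C5 stand once the alkene is bound? At the end the two groups on the bound alkene stand on one side of the double bond.

Distances and one angle then give the shape along the way. How far does H5 travel between its two partners? C5-H5 moves from 1.20 Å at the outset to 1.64 Å at the top, and Pd3-H5 is 1.57 Å at the top and 1.54 Å at the finish. What becomes of the hold on the two alkene carbons? Pd3-C5 is 2.29 Å at the outset and 2.23 Å at the top; Pd3-C1 is 2.03 Å at the outset, 2.13 Å at the top and 2.25 Å at the finish. The carbon link and the path of the hydrogen come next. C1-C5 is 1.41 Å at the top, against 1.49 Å at the outset and 1.37 Å at the finish, and the angle C5-H5-Pd3 is 88° at the top and 69° at the finish. The two remaining ligands complete the picture. Pd3-Br6 passes from 2.44 Å at the outset to 2.49 Å at the top and to 2.54 Å at the finish, while at the outset Pd3-C2 is 2.07 Å, at the top 2.03 Å, at the finish 1.99 Å.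

OrbMol v2 was fitted to ωB97M-V/def2-TZVPD; a small network taught at that level on similar steps corrected the electronic energies. Zero-point energy is left out of the electronic energies, and a hydrogen moves in this step. Energies are gas-phase electronic energy, measured from the starting form. The path crosses a saddle point 2.9 kcal/mol above the start. The barrier is that of a single starting conformer. The end lies 1.4 kcal/mol below the start. In one direction, forward or back, the barrier lies near the method's error.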